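As drawn, `C[BH-:4](C)[N+:7](C)=[CH2:8]>>C[B:4](C)[N:7](C)[CH3:8]` has two methyl groups and the hydrogen H4 on B4, and one methyl group and the methylene end C8 on N7. As drawn, from left to right, this step is a hydride shift from boron to carbon in the Lewis adduct of a borane and an imine. The step starts from the Lewis adduct of the borane and the imine, and the B-N bond stays; the saddle point and the path are computed here for that adduct alone, in the gas phase. The reactant `[CH2:8]=[N+:7](C)[BH-:4](C)C` carries a formal negative charge on B4 and a formal positive charge on N7, with a double bond from N7 to C8. C8 bears two hydrogens beside N7. H4 is the single hydrogen on B4, and B4 and C8 are both neighbours of N7. B4-H4 breaks, H4-C8 forms, and C8-N7 drops to a single bond. The product `C[B:4](C)[N:7](C)[CH3:8]` is drawn neutral: the new H4-C8 bond completes a second methyl group on N7, and B4 has two methyl groups and N7 as its three neighbours. In this class one molecule passes through the saddle point; level, geometries and harmonic frequencies: B3LYP-D3(BJ)/def2-SVP, gas phase; both barriers count from the reactant at its lowest located minimum. The energy that vibrations keep at absolute zero, the zero-point energy, differs between starting point and saddle point: that difference is added to the electronic barrier. This step's correction, -1.4 kcal/mol, is the barrier with zero-point energy, 26.9 kcal/mol, less the electronic barrier, 28.3 kcal/mol. The median of the corrections over 108 counted steps of this class is -1.4 kcal/mol; between -1.7 kcal/mol and -0.9 kcal/mol lie four of five; the step told here lies inside that range. With 1.4 kcal/mol taken off, the electronic barrier met the barrier with zero-point energy within 0.5 kcal/mol in at least four of five counted steps; the same serves for a further step of the class. For this step the median correction gives 26.9 kcal/mol, the computed barrier 26.9 kcal/mol: a gap of 0.0 kcal/mol, inside the margin.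

How often such an estimate holds was counted on some computed cases of the class; for further cases it may hold less often.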